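`Br[C:9](CCC/[CH:1]=[CH:4]/[CH:6]=[CH2:2])=[CH2:3]`

A: Two bonds have to be made, C2-C3 and C1-C9. As drawn, C3-C9 drops to a single bond, C2-C6 drops to a single bond, C4-C1 drops to a single bond, and C6-C4 rises to a double bond.

B: Draw the whole step, then.

A: As drawn, the step runs `Br[C:9](CCC/[CH:1]=[CH:4]/[CH:6]=[CH2:2])=[CH2:3]>>Br[C@:9]12CCC[C@H:1]1[CH:4]=[CH:6][CH2:2][CH2:3]2`.

B: Name it.

A: The step drawn here, read from left to right, is an intramolecular Diels-Alder reaction.

B: Walk me through the reactant. What is bonded to what?

A: C9 carries the bromine atom and is doubly bonded to C3, a methylene end. C1 is doubly bonded to C4, C4 is singly bonded to C6, and C6 is doubly bonded to C2, another methylene end. A chain of three methylene groups links C9 to C1. So C2 and C3 are the two methylene ends, and C1 and C9 are the carbons at the two ends of the chain.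

B: And what does the product hold?

A: The product holds a six-membered ring fused to a five-membered ring. The ring with the double bond runs through C1, C4, C6, C2, C3 and C9, and the three methylene groups of the chain stand in the other ring. C9 keeps the bromine atom, C1 keeps its hydrogen atom, and C6-C4 is the one double bond drawn there.

B: Then follow the path. State your conventions.

A: What follows is electronic energy at B3LYP-D3(BJ)/def2-SVP in the gas phase, with each barrier counted from the minimum at the reactant end of the path, wherever nothing else is named. By bond order is meant the Wiberg bond order in the IAO basis.

B: Begin with the atoms C2 and C3, and C1 and C9.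

A: For those atoms, once 2% of the stretch of the path in which the bonds change lies behind, the electronic energy at B3LYP-D3(BJ)/def2-SVP in the gas phase has come to 8.2 kcal/mol above the minimum at the reactant end of the path; C2-C3 measures 2.63 Å (bond order 0.07), C1-C9 measures 2.74 Å (0.04).

B: Where does the transition state lie?

A: The transition state is reached at 42% of the stretch of the path in which the bonds change.

B: How high is it?

A: The calculation finds a barrier of 18.8 kcal/mol above the minimum at the reactant end of the path, in electronic energy at B3LYP-D3(BJ)/def2-SVP in the gas phase. Beside it stands a barrier of 23.7 kcal/mol above the minimum at the reactant end of the path, in electronic energy at ωB97M-V/def2-TZVP//B3LYP-D3(BJ)/def2-SVP in the gas phase.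

B: Is that transition state early or late?

A: Early or late is judged here by the bond orders: on average the two forming bonds have come 36% of their way at the transition state (early under 40%, late over 60%), which makes it early; the place on the way, in per cent of the stretch, is a second measure. The path runs in one stage.

B: Now the next point on C2-C3 and C1-C9.

A: For these two bonds, once 49% of the stretch of the path in which the bonds change lies behind, the electronic energy at B3LYP-D3(BJ)/def2-SVP in the gas phase has come to 18.0 kcal/mol above the minimum at the reactant end of the path; C2-C3 measures 2.05 Å (bond order 0.56), C1-C9 measures 2.32 Å (0.38). From the point at 49% of that stretch the energy has 56.5 kcal/mol yet to fall to the minimum at the product end of the path. Over the whole step the calculation gives a reaction energy that comes to -38.5 kcal/mol between the minima at the two ends of the path, in electronic energy at B3LYP-D3(BJ)/def2-SVP in the gas phase.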